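`C[CH:4]=[N+:2]=[N-:5].COC[C:8](C)=[S:7]`

C4-S7 and N5-C8 are the two bonds to be made in `C[CH:4]=[N+:2]=[N-:5].COC[C:8](C)=[S:7]>>COC[C@:8]1(C)[N:5]=[N:2][C@H:4](C)[S:7]1`. The step drawn here, read from left to right, is a 1,3-dipolar cycloaddition of a diazo compound to a thiocarbonyl group.

What has to be broken? No atom pair comes apart outright. C4-N2 drops to a single bond, and S7-C8 drops to a single bond.

What is the diazo partner? In `C[CH:4]=[N+:2]=[N-:5]`, the atoms C4, N2 and N5 form a chain, and C4 bears a methyl group and one hydrogen. N2 carries the formal positive charge, and the terminal atom N5 carries the formal negative charge.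

What is the thiocarbonyl partner? In `COC[C:8](C)=[S:7]`, the terminal atom S7 is double-bonded to C8, and C8 bears a methyl group and a methoxymethyl group.

What stands on the product side? `COC[C@:8]1(C)[N:5]=[N:2][C@H:4](C)[S:7]1` is one neutral molecule with a five-membered ring. S7 links C4 to C8, and N5 is the ring atom on C8. N2 and N5 are joined by a double bond, and neither nitrogen bears a formal charge.

What is drawn at the ring carbons? C4 and C8 each have four different neighbours, and both are drawn as stereocentres with a defined configuration.

All energies are electronic energies in the gas phase; the geometries come from B3LYP-D3(BJ)/def2-SVP and stay the same at both levels; a reaction energy is the difference between the separate, relaxed molecules of the two sides. This step's reaction energy reads -36.9 kcal/mol at M06-2X/def2-TZVP and -40.3 kcal/mol at ωB97M-V/def2-TZVP, a shift of -3.4 kcal/mol. Over 71 counted steps of this class, the median shift is -3.3 kcal/mol and eight of ten fall between -4.0 kcal/mol and -2.6 kcal/mol; among those counted, this step lies inside that span. Given a further step of the class, the class's rule gives that step's reaction energy at ωB97M-V/def2-TZVP as the one at M06-2X/def2-TZVP less 3.3 kcal/mol; 0.7 kcal/mol is the margin, as far as that span reaches from the median; what the margin covers is the shift's spread among the counted steps, not the error of either level. On this step: -36.9 kcal/mol less 3.3 kcal/mol gives -40.2 kcal/mol; the calculation at ωB97M-V/def2-TZVP has -40.3 kcal/mol, a gap of 0.1 kcal/mol, inside the margin.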